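What does a single oxygen atom, set between an alkene carbon and a fluorinated carbon, do to the barrier of a cycloaddition? The dipole in both reactions is `[CH2:8]=[N+:4]([O-:7])CC`, with the ethyl group on N4, C8 as its methylene end and O7 as its oxygen end. Its partner in the trifluoromethoxy member is `CC(C)=COC(F)(F)F`, and the reaction as drawn is `CC[N+:4](=[CH2:8])[O-:7].C[C:1](C)=[CH:5]OC(F)(F)F>>CC[N:4]1[CH2:8][C@@H:5](OC(F)(F)F)[C:1](C)(C)[O:7]1`. In the trifluoromethyl member the partner is `CC(C)=CC(F)(F)F`, and the reaction as drawn is `CC[N+:4](=[CH2:8])[O-:7].C[C:1](C)=[CH:5]C(F)(F)F>>CC[N:4]1[CH2:8][C@H:5](C(F)(F)F)[C:1](C)(C)[O:7]1`.

The alkene carbons are C5 and C1. C1 carries two methyl groups in both partners, and C5 carries one hydrogen and the varied group. The trifluoromethoxy group is bonded to C5 through its oxygen, the trifluoromethyl group through its carbon. In each reaction two bonds form, C8-C5 and O7-C1, while C5-C1 drops to a single bond and C8-N4 drops to a single bond. The product ring holds five atoms: N4, C8, C5, C1 and O7. Both products keep the varied group on the ring carbon C5 and the two methyl groups on C1, the ring carbon bonded to O7. The change therefore sits directly on an atom that takes on a new bond, and next to the atom that takes on the other.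

How high is the barrier in each member? Do the two new bonds stand at the same distances in both transition states? Where does each reaction end?

Turning to the energies, here the level is ωB97M-V/def2-TZVP//B3LYP-D3(BJ)/def2-SVP in the gas phase, energies are told in electronic energy and a barrier is measured from the separated molecules, save where something else is named. Each member's transition state is the exo one; the endo paths are not compared here. Going from the trifluoromethyl member to the trifluoromethoxy member raises the barrier in electronic energy above the separated molecules at ωB97M-V/def2-TZVP//B3LYP-D3(BJ)/def2-SVP in the gas phase by 3.4 kcal/mol, from 10.8 kcal/mol to 14.2 kcal/mol.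

For the transition states, bond orders are Wiberg bond orders in the IAO basis, at B3LYP-D3(BJ)/def2-SVP. The varied group stands on C5. The bond to inspect next is C8-C5, the one that ends on that carbon. In the optimised structures, C8-C5 at the transition state of the trifluoromethoxy member, 2.16 Å, is shorter than that bond at the transition state of the trifluoromethyl member, 2.23 Å. The neighbouring carbon C1 is the site of O7-C1, the other new bond. For this bond, O7-C1 at the transition state of the trifluoromethoxy member, 2.14 Å, is longer than that bond at the transition state of the trifluoromethyl member, 2.10 Å.

Within each member, how do the two new bonds stand against each other? C8-C5 and O7-C1 are about equally far along at the transition state of the trifluoromethyl member, and C8-C5 and O7-C1 are about equally far along at the transition state of the trifluoromethoxy member. Across the pair, the two members are about the same in the share of its change in bond order that C8-C5 has made and the share of its change in bond order that O7-C1 has made, all at the transition state. As for its place on the path, the transition state is early in both members.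

At the end of the step, the reaction energy in electronic energy between the separate, relaxed molecules of the two sides at ωB97M-V/def2-TZVP//B3LYP-D3(BJ)/def2-SVP in the gas phase for the trifluoromethyl member, -37.5 kcal/mol, is lower than that for the trifluoromethoxy member, -34.7 kcal/mol. The geometries also carry barriers of their own: the barrier in electronic energy above the separated molecules at B3LYP-D3(BJ)/def2-SVP in the gas phase for the trifluoromethoxy member, 9.2 kcal/mol, is higher than that for the trifluoromethyl member, 4.8 kcal/mol.

Does the C8-C5 distance at the transition state go along with the barrier here?

In this pair the lower barrier in electronic energy above the separated molecules at ωB97M-V/def2-TZVP//B3LYP-D3(BJ)/def2-SVP in the gas phase goes with the longer C8-C5 distance at the transition state.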